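The cyclopropyl member is `[N-:9]=[N+:7]=[O:3].C1CC1[CH:4]=[CH2:8]>>C1CC1[C@@H:4]1[O:3][N:7]=[N:9][CH2:8]1` and the methylcarbamoyl member is `[N-:9]=[N+:7]=[O:3].CNC(=O)[CH:4]=[CH2:8]>>CNC(=O)[C@@H:4]1[O:3][N:7]=[N:9][CH2:8]1`.

Each of the two reactions drawn here, read from left to right, is a 1,3-dipolar cycloaddition of nitrous oxide to an alkene.

In both members the three-atom chain of nitrous oxide runs O3, N7, N9, with a formal positive charge on N7 and a formal negative charge on N9, and the alkene has a double bond C4-C8 with C8 as its methylene end. In both, two bonds form, O3-C4 and N9-C8, and the drawing shows no bond breaking outright. C4-C8 drops to a single bond, and O3-N7 drops to a single bond. The one group that differs stands on C4, an atom that gains a bond: the cyclopropyl member carries there a three-membered carbon ring, joined through one of its ring carbons; the methylcarbamoyl member carries a carbonyl carbon bearing an oxygen and a nitrogen with a methyl group. Each product is a five-membered ring of O3, N7, N9, C8 and C4, with the group on C4.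

The geometries come from the gas phase for both media; the zero of both barriers is the separated molecules; which barrier is the lower is said only for gaps over 1.0 kcal/mol; every barrier below is an electronic energy at B3LYP-D3(BJ)/def2-SVP.

In the gas phase one finds a barrier of 22.4 kcal/mol for the cyclopropyl member and of 22.3 kcal/mol for the methylcarbamoyl member: the two lie 0.1 kcal/mol apart, too close to call.

In a conductor-like polarizable continuum model of acetonitrile, the cyclopropyl member has a barrier of 22.1 kcal/mol and the methylcarbamoyl member one of 23.3 kcal/mol; between the two lies a gap of 1.2 kcal/mol, the cyclopropyl member being the lower.

Between the gas phase and the conductor-like model of acetonitrile the two barriers move by -0.3 kcal/mol (the cyclopropyl member) and +1.0 kcal/mol (the methylcarbamoyl member); the gap between the two, counted as the methylcarbamoyl member's barrier less the cyclopropyl member's, changes from -0.1 kcal/mol to +1.2 kcal/mol, by 1.3 kcal/mol.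

For the 245 pairs counted in this class, which 216 reactions make up, a single barrier moves by a median of 0.4 kcal/mol, the gap of a pair by a median of 0.5 kcal/mol, signs left aside; eight of ten gaps stay within 1.0 kcal/mol; taken over the 136 pairs whose gap is called in the gas phase: the same order in the conductor-like model of acetonitrile in 122, the other order in none, too close to call in 14; this pair is among those counted.

Should a further pair of this class come up, take the gap in the gas phase as the estimate of the gap in the conductor-like model of acetonitrile, usually to within 1.0 kcal/mol; the barriers themselves move no further in this class: 0.4 kcal/mol in the median against 0.5 kcal/mol; the 1.0 kcal/mol comes from the spread of the gaps' moves and says nothing of the error of the continuum model.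

This pair's own move of the gap, 1.3 kcal/mol, lies beyond the 1.0 kcal/mol that covers eight cases of ten; too close to call in the gas phase, the pair's order is called in the conductor-like model of acetonitrile: the cyclopropyl member has the lower barrier.

How often such an estimate holds was counted on some computed cases of the class; for further cases it may hold less often.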